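Question: which bonds change when the cyclic allyl boron ester meets the thiophene aldehyde, and what correction does the barrier of this step carry?

The ring of atoms in which the bonds change is the ring of six reacting atoms at the saddle point of `C1CO[B:1]([CH2:2][CH:6]=[CH2:4])O1.c1csc([CH:5]=[O:8])c1>>c1csc([C@H:5]([CH2:4][CH:6]=[CH2:2])[O:8][B:1]2OCCO2)c1`: it runs B1, C2, C6, C4, C5, O8 and back to B1, and its shape there is chair. The step drawn here, read from left to right, is an allylboration of an aldehyde.

The boron compound is a five-membered ring of B1, two oxygens and two methylene carbons. Outside that ring, B1 bears an allyl group: C2 is the methylene bonded to B1, C6 is the methine, and C4 is the terminal methylene, double-bonded to C6. The aldehyde is a thiophene with its formyl group on a ring carbon next to sulfur; C5 bears one hydrogen and is double-bonded to O8.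

C4-C5 forms, joining the terminal carbon of the allyl group to the carbonyl carbon. B1-O8 forms, joining boron to the carbonyl oxygen. C2-B1 breaks. C4-C6 drops to a single bond, C6-C2 rises to a double bond, and O8-C5 drops to a single bond. In the product, C5 is a stereocentre bearing hydrogen, the thiophene ring, O8 and C4, and C2 is now a terminal methylene.

In this class two molecules meet at the saddle point; its barriers here are measured from the separated molecules, at B3LYP-D3(BJ)/def2-SVP, gas phase, on that level's own geometries and harmonic frequencies. No vibration is ever at rest; what all of them keep at absolute zero is the zero-point energy, and its change enters the barrier. A correction of +1.7 kcal/mol leads from this step's barrier of 3.2 kcal/mol in electronic energy to 4.9 kcal/mol with zero-point energy. +1.9 kcal/mol is the median correction over 56 of the class's steps, and +1.4 kcal/mol to +2.4 kcal/mol holds four in five of them; the step told here lies inside that range. For a further step of the class: its electronic barrier plus 1.9 kcal/mol, margin 0.5 kcal/mol: enough in at least four of five counted steps. Applied here the rule yields 5.1 kcal/mol, the calculation 4.9 kcal/mol; that leaves 0.2 kcal/mol, which is inside the margin. B3LYP-D3(BJ)/def2-SVP puts this step's electronic barrier too low: on the same geometries ωB97M-V/def2-TZVP gives 10.8 kcal/mol.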